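In `C/[N:1]=[N+:9](\C)[N-:2]C(=O)C(F)(F)F.CC[C:6]#[CH:8]>>CC[C:6]1=[CH:8][N:1](C)[N:9](C)[N:2]1C(=O)C(F)(F)F` the bonds to be made are N1-C8 and N2-C6, and each joins a nitrogen of one molecule to a carbon of the other.

The step drawn here, read from left to right, is a 1,3-dipolar cycloaddition of an azimine to an alkyne.

The azimine `C/[N:1]=[N+:9](\C)[N-:2]C(=O)C(F)(F)F` is an open chain of three nitrogens, running N1, N9, N2. As drawn, N1 and N9 are joined by a double bond and N9 and N2 by a single bond. N9 carries the formal positive charge and N2 the formal negative charge. N1 and N9 each bear a methyl group. N2 bears a trifluoroacetyl group: its carbonyl carbon is bonded directly to N2, and that carbonyl carbon in turn carries a trifluoromethyl group. None of the three nitrogens bears a hydrogen.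

The alkyne `[CH:8]#[C:6]CC` is a terminal one. C6 and C8 are joined by the triple bond, C8 carries a hydrogen, and C6 carries an ethyl group.

The labels fix how the two molecules meet. N1, with its methyl group, is joined to C8, the carbon with the hydrogen. N2, with its trifluoroacetyl group, is joined to C6, the carbon with the ethyl group. N9 takes up no new partner and stays bonded to N1 and N2.

The product `CC[C:6]1=[CH:8][N:1](C)[N:9](C)[N:2]1C(=O)C(F)(F)F` is a neutral ring, closed through N1, N9, N2, C6 and C8 in that sequence. In it N1-N9 drops to a single bond, and C8-C6 is a double bond where the alkyne has a triple bond. N9-N2 is drawn as a single bond on both sides of the arrow. As drawn, no bond among the reacting atoms is broken outright.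

The groups stay where they were. In the product the ethyl group on C6 stands next to the trifluoroacetyl group on N2, the hydrogen on C8 stands next to the methyl group on N1, and the methyl group on N9 sits on the ring nitrogen between N1 and N2.

At the saddle point N1, N9, N2, C6 and C8 form a ring of five atoms.

Energies are electronic, at B3LYP-D3(BJ)/def2-SVP in the gas phase, counted from the complex of the two partners; how far a bond has come means the share made of its change in Wiberg bond order between the path's two ends.

The barrier comes to 13.0 kcal/mol, the reaction energy to -51.3 kcal/mol.

At the saddle point N1-C8 measures 2.06 Å (bond order 0.38) and N2-C6 measures 2.27 Å (bond order 0.26).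

30%: so far, on the mean, the two forming bonds have come at the saddle point; over 158 steps of the class, computed alike, the median is 30%, and the middle eight tenths run from 28% to 32%: this step lies inside that span.

These steps split at their median reaction energy, -51.5 kcal/mol: the more downhill half has its saddle points at a median of 29%, the other half at 30%: within a point of each other: in this class the two halves do not part; this step is of the less downhill half.

Three classes computed alike, in the order of their median reaction energies, each with that median and with the median of how far the bonds have come at its saddle points: this step's own class, 158 steps: -51.5 kcal/mol, 30%; 165 steps of the kind a hetero-Diels-Alder reaction of a heterodiene with an alkene: -29.0 kcal/mol, 35%; 158 steps of the kind a loss of carbon monoxide from a furan-2,3-dione to an alpha-oxoketene: +18.8 kcal/mol, 69%.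

In this step's class the bonds have come within 2 points of the class's median in eight of ten or more of the steps: so much to allow for on a next step of the class.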